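`C=[C:9](C)[C@@H:6](O)[C:2](N)=[O:4]`

Notes to self on this shift. C6 carries a hydroxyl and a hydrogen, and it is bonded to two carbons: C2, the amide carbon, and C9, the internal alkene carbon of the isopropenyl group. C9 also bears a methyl group and a methylene end. C2 bears the amino group and the double-bonded O4. The step as drawn: `C=[C:9](C)[C@@H:6](O)[C:2](N)=[O:4]>>C=[C:9](C)[O:4]/[C:2](N)=[CH:6]/O`.

Reading across the arrow, the isopropenyl group leaves C6 and ends up on O4. C9-O4 forms, C6-C9 breaks, C6-C2 rises to a double bond and C2-O4 drops to a single bond. The hydroxyl stays on C6 and the amino group stays on C2.

The forecaster reasoned that a shift across C6, C2 and O4 would have no favourable orbital pathway. It argued that C9 could not easily invert. The methyl on C9 and the hydroxyl on C6 should ease a strongly polar passage, and the amide nitrogen should push electron density toward O4. That polarity should lower the barrier only somewhat. The forecaster reasoned that C6-C9 would be the weaker partner and that O4 would not be placed to bond until C9 had moved a good way. So C6-C9 should lengthen first, and C9-O4 should form behind it. The step should be somewhat uphill, and that should pull the transition state toward the middle of the path. With no intermediate and no hidden second event, the path should run in one stage.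

Now the path itself. What follows is electronic energy at B3LYP-D3(BJ)/def2-SVP in the gas phase wherever nothing else is named, with each barrier counted from the minimum at the reactant end of the path. Also, by bond order is meant the Wiberg bond order in the IAO basis.

Start with C9-O4 and C6-C9 in the calculation: 3% into the stretch of the path in which the bonds change, the electronic energy at B3LYP-D3(BJ)/def2-SVP in the gas phase stands at 35.6 kcal/mol above the minimum at the reactant end of the path; C9-O4 is 2.23 Å long (bond order 0.04), C6-C9 is 1.71 Å long (0.90).

Where does the transition state lie? The transition state comes at 59% of the stretch of the path in which the bonds change. The blind forecast that the transition state would be central holds: judged by how far the bond changes have come, the transition state is central.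

How high is the climb? The climb comes out as an 85.3 kcal/mol barrier in electronic energy above the minimum at the reactant end of the path at B3LYP-D3(BJ)/def2-SVP in the gas phase. Beside it stands an 87.2 kcal/mol barrier in electronic energy above the minimum at the reactant end of the path at ωB97M-V/def2-TZVP//B3LYP-D3(BJ)/def2-SVP in the gas phase. On the height, the blind forecast of 60.0 kcal/mol for the barrier in electronic energy above the minimum at the reactant end of the path at B3LYP-D3(BJ)/def2-SVP in the gas phase came out 25.3 kcal/mol too low.

How far along are C9-O4 and C6-C9 at the transition state? At the transition state, C9-O4 and C6-C9 are about equally far along. Across the whole stretch, C9-O4 reaches half of its change at 56% of the stretch of the path in which the bonds change, and C6-C9 reaches half of its change at 57% of that stretch. As for the sequence, the blind forecast that C6-C9 would change before C9-O4 along the path stays open: the calculation does not settle it. The forecast that the path would run in one stage holds: along the path the bonds change in one stage.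

Back to C9-O4 and C6-C9 again: 74% into the stretch of the path in which the bonds change, the electronic energy at B3LYP-D3(BJ)/def2-SVP in the gas phase stands at 78.5 kcal/mol above the minimum at the reactant end of the path; C9-O4 is 1.59 Å long (bond order 0.78), C6-C9 is 2.14 Å long (0.24).

The point at 74% of that stretch is not the path's end: its energy stands 43.3 kcal/mol above the minimum at the product end of the path. The calculation gives a reaction energy of 35.2 kcal/mol in electronic energy between the minima at the two ends of the path at B3LYP-D3(BJ)/def2-SVP in the gas phase.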